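`C[NH:6][NH:8][CH2:2][CH2:5]C`

What does it take to make C5-H6 and to break C2-C5 and N6-H6 in `C[NH:6][NH:8][CH2:2][CH2:5]C>>C/[N:6]=[NH+:8]\[CH2-:2].C[CH3:5]`, and how far does the barrier of that step shift between two kinds of calculation?

What changes in this step is this: a carbon-hydrogen bond forms, a carbon-carbon bond breaks, a hydrogen-nitrogen bond breaks and a nitrogen-nitrogen single bond becomes a double bond; the class of this step holds steps that start from one molecule, taken from a public data set and computed anew, that share one pattern of such changes with it. The class takes in which changing bonds share an atom and leaves out all else in a structure; in size the members go up to 10 non-hydrogen atoms.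

Let us read it from the structures. The reactant `C[CH2:5][CH2:2][NH:8][NH:6]C` is a hydrazine: one molecule with two nitrogens joined by a single bond. N6 carries a methyl group and H6. N8 carries one hydrogen and a propyl chain, bound through C2. Along that chain C2 and C5 are methylene groups, and a methyl group on C5 ends it. H6 leaves N6 and ends up on C5, and in the same step C2-C5 breaks. At the saddle point C2, C5, H6, N6 and N8 form a ring of five atoms. Two molecules come out. One is ethane, `C[CH3:5]`, whose new bond is C5-H6. In the other, `[CH2-:2]/[NH+:8]=[N:6]\C`, N8-N6 rises to a double bond. N8 there bears a hydrogen and a formal positive charge, C2 is a methylene end with a formal negative charge, and N6 bears the methyl group and no hydrogen.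

Counted from the minimum at the reactant end of the path: electronic energies, gas phase, geometries from B3LYP-D3(BJ)/def2-SVP throughout. This step's barrier is 73.9 kcal/mol at B3LYP/def2-SVP and 73.1 kcal/mol at B3LYP-D3(BJ)/def2-SVP: it moves by -0.8 kcal/mol. The 57 steps of its class computed alike show -0.4 kcal/mol in the median for that change, eight of ten between -0.9 kcal/mol and +0.3 kcal/mol: this step lies inside that span. The class's median move is small, -0.4 kcal/mol, so it is the allowance that counts; for a next step computed alike expect the barrier at B3LYP-D3(BJ)/def2-SVP within 0.7 kcal/mol of its barrier at B3LYP/def2-SVP plus the class's median: of the steps counted, eight of ten or more bear that out. This step's own two misses: 0.8 kcal/mol with nothing added, 0.4 kcal/mol with the median added (73.5 kcal/mol against 73.1 kcal/mol); the second is within the allowance. This step belongs to the 57 steps counted.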